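`CC[N+:9](=[CH2:5])[O-:6].C/[CH:2]=[CH:3]/[N+](=O)[O-]>>CC[N:9]1[CH2:5][C@H:3]([N+](=O)[O-])[C@@H:2](C)[O:6]1`

`CC[N+:9](=[CH2:5])[O-:6].C/[CH:3]=[CH:2]/C>>CC[N:9]1[CH2:5][C@@H:3](C)[C@H:2](C)[O:6]1`

As drawn, from left to right, either reaction is a 1,3-dipolar cycloaddition of a nitrone to an alkene.

Between the two reactions one group is exchanged: the nitro group on C3 of the nitro member is a methyl group on C3 of the methyl member. The molecule common to both is a nitrone, in which N9 bears an ethyl group, the doubly bonded methylene carbon C5 and the oxygen O6, with a formal positive charge on N9 and a formal negative charge on O6. The other molecule is an alkene with a trans double bond C3-C2, and C2 bears a methyl group in both members. The nitro member thus starts from a nitroalkene, the methyl member from an alkene with a methyl group at each end of the double bond. In both members two bonds form, C5-C3 and O6-C2. C5-N9 drops to a single bond, C3-C2 drops to a single bond, and no bond breaks as drawn. The exchanged group sits directly on a reacting atom: C3 gains the new bond to C5. Each product is an isoxazolidine, a saturated ring of five atoms running N9, C5, C3, C2, O6, with the ethyl group on N9 and a methyl group on C2. C3 of the ring carries the nitro group in the nitro member's product and the methyl group in the methyl member's.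

Gaps of 1.0 kcal/mol or less are left uncalled; electronic energy and the gas phase apply to every barrier here; both members' barriers are counted from the separated molecules; the geometries come from B3LYP-D3(BJ)/def2-SVP for both levels. Where a member can go endo or exo, its exo transition state is the one taken; the endo paths are not compared here.

At B3LYP-D3(BJ)/def2-SVP the barrier is 2.9 kcal/mol for the nitro member and 11.3 kcal/mol for the methyl member; the gap is 8.4 kcal/mol, and the lower barrier is the nitro member's.

For the nitro member the barrier at ωB97M-V/def2-TZVP is 7.7 kcal/mol, for the methyl member it is 16.6 kcal/mol: the nitro member has the lower barrier, by 8.9 kcal/mol.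

Set against B3LYP-D3(BJ)/def2-SVP, ωB97M-V/def2-TZVP moves the nitro member's barrier by +4.8 kcal/mol and the methyl member's by +5.3 kcal/mol; with its sign, as the methyl member's barrier less the nitro member's, the gap reads +8.4 kcal/mol and then +8.9 kcal/mol: a move of 0.5 kcal/mol.

Over 203 counted pairs, made of 275 reactions of this class, barriers move by 5.3 kcal/mol in the median, gaps by 0.6 kcal/mol, each taken without its sign; in eight of ten pairs the gap moves by 1.1 kcal/mol at most; 133 of the pairs have a gap that is called at B3LYP-D3(BJ)/def2-SVP: at ωB97M-V/def2-TZVP the order is kept in 106 of these, turned round in none and too close to call in 27; the count takes in this pair too.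

Where a further pair of the class comes in, the gap at B3LYP-D3(BJ)/def2-SVP carries over to ωB97M-V/def2-TZVP as it is, within 1.1 kcal/mol in eight cases of ten; the barriers themselves move at least twice as far: 5.3 kcal/mol in the median against 0.6 kcal/mol; these numbers are on the change of level alone, not on how true either level is.

This pair's own move of the gap, 0.5 kcal/mol, lies within the 1.1 kcal/mol that covers eight cases of ten; the order of the two holds, with the nitro member the lower at B3LYP-D3(BJ)/def2-SVP as at ωB97M-V/def2-TZVP.

How often such an estimate holds was counted on some computed cases of the class; for further cases it may hold less often.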